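`CC(=O)c1ccc([C:10]2=[C:5](Cl)[C:9](=[O:2])[C:6](=[O:8])[O:4]2)cc1>>CC(=O)c1ccc([C:10]([C:5](Cl)=[C:9]=[O:2])=[O:4])cc1.[C-:6]#[O+:8]`

`CC(C)O[C:10]1=[C:5](Cl)[C:9](=[O:2])[C:6](=[O:8])[O:4]1>>CC(C)O[C:10]([C:5](Cl)=[C:9]=[O:2])=[O:4].[C-:6]#[O+:8]`

The pair shown is made of two reactions of a single class: from left to right as drawn, a loss of carbon monoxide from a furan-2,3-dione to an alpha-oxoketene each time.

One group on C10 is the single change between the two drawings: the 4-acetylphenyl member has a benzene ring bonded to C10 through a ring carbon, with the acetyl group para to C10, and the isopropoxy member has an isopropoxy group bonded to C10 through its oxygen. On the left-hand side of each reaction stands one molecule, a chlorinated five-membered ring made of O4, C6, C9, C5 and C10, with O8 on C6 and O2 on C9. On the right-hand side stand two molecules: carbon monoxide, made of C6 and O8, and an open chain in which C10 is a carbonyl carbon and C5 is bonded to the ketene unit of C9 and O2. Two bonds break, the same two in both members: O4-C6 and C6-C9. No two atoms that were apart on the left-hand side are bonded on the right-hand side. The right-hand side does have bonds of a new order: O4-C10 rises to a double bond, C9-C5 rises to a double bond, and C6-O8 rises to a triple bond. C5-C10 drops to a single bond. The changed group sits directly on C10 on both sides, and C10 is an atom whose bonds change.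

The structures of reactants and products were optimised once, in the gas phase, and both media use them; neither the kind of energy nor the level changes: each number is an electronic reaction energy at B3LYP-D3(BJ)/def2-SVP; for both members the reaction energy is taken between the separate, relaxed molecules of the two sides, right-hand side less left-hand side; lower means further towards the negative; at 1.0 kcal/mol or less apart, two reaction energies are too close to call.

Taken in the gas phase, the reaction energy is 28.8 kcal/mol in the 4-acetylphenyl member's case and 13.8 kcal/mol in the isopropoxy member's, so that the isopropoxy member lies 15.0 kcal/mol lower.

The 4-acetylphenyl member's reaction energy in a conductor-like polarizable continuum model of acetonitrile amounts to 30.7 kcal/mol, the isopropoxy member's to 17.2 kcal/mol; the two differ by 13.5 kcal/mol, with the isopropoxy member the lower.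

Subtracting the 4-acetylphenyl member's reaction energy from the isopropoxy member's gives the energy of a formal exchange: the isopropoxy member's reaction forwards, the 4-acetylphenyl member's backwards.

As the medium changes, the 4-acetylphenyl member's reaction energy shifts by +1.9 kcal/mol, the isopropoxy member's by +3.4 kcal/mol; the difference reads -15.0 kcal/mol in the gas phase and -13.5 kcal/mol in the conductor-like model of acetonitrile and so changes by 1.5 kcal/mol.

For this class the count runs over 341 pairs, which draw on 235 reactions: 0.4 kcal/mol is the median size of a difference's change, 1.7 kcal/mol that of a reaction energy's shift; in eight pairs out of ten the change is 1.0 kcal/mol or less; for the 196 pairs that can be ranked in the gas phase, the ranking in the conductor-like model of acetonitrile is the same in 185, reversed in 1 and too close to call in 10; this pair is part of that count.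

For one more pair from the class, no correction is applied: the difference in the gas phase is taken over in the conductor-like model of acetonitrile, and eight times out of ten that misses by 1.0 kcal/mol or less; in 185 of the 196 ranked pairs the lower member stays the same; for a single reaction energy the median shift is 1.7 kcal/mol, two times the difference's 0.4 kcal/mol or more; agreement between the two settings is counted; the accuracy of the continuum model is a separate matter.

Held against that rule, this pair's difference changes by 1.5 kcal/mol, outside the rule's 1.0 kcal/mol; in the gas phase as in the conductor-like model of acetonitrile, the lower reaction energy belongs to the isopropoxy member.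

How often such an estimate holds was counted on some computed cases of the class; for further cases it may hold less often.

With the geometries unchanged, a better level, ωB97M-V/def2-TZVP, gives gas-phase reaction energies of +20.1 kcal/mol for the 4-acetylphenyl member and +6.1 kcal/mol for the isopropoxy member.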